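Which groups sit on the reacting atoms? In acetic acid, `C[C:3](=O)[OH:1]`, C3 is the carboxyl carbon: it bears a methyl group, a carbonyl oxygen and the hydroxyl oxygen O1. In the allene `C=[C:6]=[C:5](C)C`, C5 bears two methyl groups and a double bond to C6, and C6 is the middle carbon, with a second double bond to a terminal methylene group. The reaction as drawn is `C[C:3](=O)[OH:1].C=[C:6]=[C:5](C)C>>C=[C:6]([OH:1])[C:5](C)(C)[C:3](C)=O`.

A carbon-carbon bond forms, a carbon-oxygen bond forms, a carbon-oxygen bond breaks and a carbon-carbon double bond becomes a single bond: this step and the other members of its class, steps that start from two molecules, taken from a public data set and computed anew, share this pattern of bonds. Of a structure only the changing bonds, and which of them have an atom in common, decide on membership; 10 non-hydrogen atoms is the largest member's size.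

Which bonds change, and between which atoms? The C3-O1 bond breaks, and the hydroxyl group, its hydrogen still on O1, passes to C6, where the O1-C6 bond forms. C3 attaches to C5 through the new C3-C5 bond, and the C5-C6 double bond drops to a single bond. At the saddle point C3, O1, C6 and C5 stand in a ring of four atoms.

What is new in the product `C=[C:6]([OH:1])[C:5](C)(C)[C:3](C)=O`? C5 now carries the acetyl group beside its two methyl groups and C6. C6 bears the hydroxyl group of an enol, and C3 is the carbonyl carbon of a ketone.

On geometries from B3LYP-D3(BJ)/def2-SVP throughout: electronic energies in the gas phase, with barriers from the separated molecules.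

At B3LYP-D3(BJ)/def2-SVP this step's barrier is 52.8 kcal/mol, at ωB97M-V/def2-TZVP 57.3 kcal/mol: a move by +4.5 kcal/mol. For that change the class's median is +5.3 kcal/mol over 179 steps computed alike; eight of ten lie between +2.7 kcal/mol and +9.2 kcal/mol; this step lies inside that span. For a next step of this class computed alike, add the class's median to its barrier at B3LYP-D3(BJ)/def2-SVP and allow 3.9 kcal/mol either way for the barrier at ωB97M-V/def2-TZVP: in the class itself that held for eight of ten or more of the steps. This step's own barriers, 52.8 kcal/mol at B3LYP-D3(BJ)/def2-SVP and 57.3 kcal/mol at ωB97M-V/def2-TZVP, differ by 4.5 kcal/mol; the class's median added gives a sum of 58.1 kcal/mol, 0.8 kcal/mol away: within the allowance. This step is itself among the 179 steps counted.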